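Question: for the rearrangement `[H]/N=[CH:5]\[C:8]1(O)/[C:4](=N\[H])[CH:7]1C>>[H]\N=[CH:5]/[C:4](=N\[H])[C:8](/O)=[CH:7]\C`, what would a reader of the structures alone forecast for the transition state and the barrier, and what does the calculation give?

The forecaster reasoned that this would be a single rearrangement of a three-membered ring. It pictured the imine-bearing carbon shifting from one ring carbon to its neighbour while the ring opened. The forecaster thought that the hydroxyl group would push electron density toward its carbon as that carbon became electron poor. It reasoned that the ring imine would take up density as its carbon gave up a bond. The forecaster concluded that the ring bond C4-C7 should therefore be well stretched at the transition state. It expected C5 to sit in a bridging position there, partly held by C8 and beginning to bond to C4, so that C8-C5 should be only moderately stretched. The forecaster judged that reorganising the sigma framework in one neutral closed-shell step would be costly. It expected the opening of the ring and the push from the hydroxyl group to bring that cost down. The forecaster reasoned that the transition state should be central, because the migration would be only partly accomplished when the ring bond had gone.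

The drawn structures give the frame for the answer. In the reactant `[H]/N=[CH:5]\[C:8]1(O)/[C:4](=N\[H])[CH:7]1C` the atoms C8, C4 and C7 make up the ring. C8 carries the hydroxyl group and the imine carbon C5, C4 carries an exocyclic imine nitrogen, and C7 carries the methyl group. In the product `[H]\N=[CH:5]/[C:4](=N\[H])[C:8](/O)=[CH:7]\C` the ring is gone. C4-C5 forms, C8-C5 breaks and C4-C7 breaks, and C8-C7 rises to a double bond. The reacting atoms C4, C5, C8 and C7 form a ring of four atoms at the transition state.

The geometry of the saddle point comes next. The calculation places C4-C5 at 1.68 Å and C8-C5 at 2.16 Å and C4-C7 at 1.58 Å at the transition state. For the two breaking bonds, C8-C5 at the transition state, 2.16 Å, is longer than C4-C7, 1.58 Å.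

How far has each bond changed there? On the meaning of the terms: the bond orders are of Wiberg's kind, in the IAO basis and the charges are IAO charges, at B3LYP-D3(BJ)/def2-SVP on the data set's geometries. The calculation gives a C4-C5 bond order of 0.62 at the transition state and a C8-C5 bond order of 0.23. For the ring bond it gives a C4-C7 bond order of 0.81, and for its neighbour a C8-C7 bond order of 1.03. As shares of the whole change, C4-C5 stands at 63% of its change in bond order, and C8-C5 stands at 77% of its change in bond order. For the ring bond, C4-C7 stands at 18% of its change in bond order. Set against the bond to the migrating carbon, at the transition state, C4-C7 is less advanced than C8-C5. Over all three, the three forming and breaking bonds have made 53% of their change in bond order on average at the transition state. The calculation also gives a synchronicity of 0.67 at the transition state.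

Now the energies. The convention is this: the level is B3LYP-D3/TZVP in the gas phase and the energies are given in electronic energy, unless something else is named; a barrier is counted from the reactant as the data set optimised it on its own. The RGD1 data set gives the energies, at B3LYP-D3/TZVP; ours, on the set's geometries, are the bond orders and charges, at B3LYP-D3(BJ)/def2-SVP; the set assigned the saddle point to this reaction with a trained classifier, and it reports no path followed from it at a DFT level. The calculation gives a barrier of 76.6 kcal/mol in electronic energy at B3LYP-D3/TZVP in the gas phase (above the reactant as the data set optimised it on its own). Between the two sides it gives a reaction energy of -20.1 kcal/mol in electronic energy at B3LYP-D3/TZVP in the gas phase (between the molecules of the two sides, each as the data set optimised it on its own). For the way back it gives a 96.7 kcal/mol reverse barrier in electronic energy at B3LYP-D3/TZVP in the gas phase (above the product as the data set optimised it on its own).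

The verdicts come item by item. On the bond from C8 to the migrating carbon: the blind forecast of 1.90 Å for C8-C5 at the transition state came out 0.26 Å too short. On the ring bond: the forecast of 2.15 Å for C4-C7 came out 0.57 Å too long. On the position of the transition state: the blind forecast that the transition state would be central holds: the transition state is central. On the barrier: the blind forecast of 36.0 kcal/mol for the barrier in electronic energy at B3LYP-D3/TZVP in the gas phase (above the reactant as the data set optimised it on its own) came out 40.6 kcal/mol too low.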